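`C[C:7](/[CH:4]=[N:9]/c1ccc(-c2ccncc2)cc1)=[N+:5]=[N-:2]`

A: The bond to make is N9-N2, and the drawing has no bond that breaks outright. The step as drawn: `C[C:7](/[CH:4]=[N:9]/c1ccc(-c2ccncc2)cc1)=[N+:5]=[N-:2]>>C[c:7]1[cH:4][n:9](-c2ccc(-c3ccncc3)cc2)[n:2][n:5]1`.

B: Name it, then take the left side atom by atom.

A: The step drawn here, read from left to right, is a ring closure of an alpha-diazoimine to a 1,2,3-triazole.

A: On the left, C7 carries the methyl group, C4 and the diazo unit. N5 is the central nitrogen of that unit, with the formal positive charge, and N2 is the terminal one, with the formal negative charge. C4 bears one hydrogen and is double-bonded to N9. N9 carries a benzene ring, and that ring bears a pyridine ring.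

B: So the open chain runs N2, N5, C7, C4, N9, with N2 at one end and N9 at the other.

A: Yes, so N9-N2 closes the chain into a ring. The product holds a five-membered ring of three nitrogens and two carbons. Written with alternating bonds, C4-C7 rises to a double bond, and N9-C4 and N5-C7 each drop to a single bond. The methyl group stays on C7, and the benzene ring stays on N9.

B: Good, that settles the two ends. Before we walk the path, give me the conventions for the numbers.

A: What follows is electronic energy at B3LYP-D3(BJ)/def2-SVP in the gas phase wherever nothing else is named, with each barrier counted from the minimum at the reactant end of the path. The bond orders are of Wiberg's kind, in the IAO basis and the charges are IAO charges. The path runs in one stage.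

B: Where does the transition state lie?

A: The transition state comes at 29% of the stretch of the path in which the bonds change. Look at N9-N2 there: 29% into the stretch of the path in which the bonds change, the electronic energy at B3LYP-D3(BJ)/def2-SVP in the gas phase stands at 6.7 kcal/mol above the minimum at the reactant end of the path; N9-N2 is 2.29 Å long (bond order 0.30). Judged by how far the bond changes have come, the transition state is early.

B: How high is the barrier?

A: The climb comes out as a 6.7 kcal/mol barrier in electronic energy above the minimum at the reactant end of the path at B3LYP-D3(BJ)/def2-SVP in the gas phase. Beside it stands a 9.0 kcal/mol barrier in electronic energy above the minimum at the reactant end of the path at ωB97M-V/def2-TZVP//B3LYP-D3(BJ)/def2-SVP in the gas phase.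

B: At what point of the path is N9-N2 midway through its change?

A: N9-N2 reaches half of its change at 63% of the stretch of the path in which the bonds change.

B: Stay with N9-N2 and take a point beyond that one.

A: On this bond, 77% into the stretch of the path in which the bonds change, the electronic energy at B3LYP-D3(BJ)/def2-SVP in the gas phase stands at 0.7 kcal/mol below the minimum at the reactant end of the path; N9-N2 is 1.71 Å long (bond order 0.84). The point at 77% of that stretch is not the path's end: its energy stands 19.6 kcal/mol above the minimum at the product end of the path. The calculation gives a reaction energy of -20.3 kcal/mol in electronic energy between the minima at the two ends of the path at B3LYP-D3(BJ)/def2-SVP in the gas phase.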